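Student: What goes on in this step, `c1(C=O)c(OC[CH:6]=[CH2:1])[c:2]c(C[C@H]2[C@@]3(C)CC[C@@H](C([C@@H]3CC=C2C)(C)C)Br)c(O)c1>>CC1(C)[C@H]2[C@](C)(CC[C@@H]1Br)[C@H](Cc1[c:2]3[C@@H:6]([CH2:1])COc3c(cc1O)C=O)C(=CC2)C`?

Tutor: Begin with the groups around the reacting atoms. C2 is the ring carbon that carries the unpaired electron, and it bears no hydrogen. One of its ring neighbours holds the ether oxygen of the allyl group, and that neighbour's next ring atom holds the formyl group. The other ring neighbour of C2 holds the methylene linking the arene to the bromine-bearing ring system, and the hydroxy group stands next to that carbon. In the allyl group, the oxygen is joined to a methylene, which is joined to C6, the inner alkene carbon. C1 is the terminal alkene carbon.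

Now compare the two drawings. C6-C2 forms, and no bond breaks. C1-C6 turns into a single bond, and C1 carries the unpaired electron in the product. As drawn, the step is a five-membered ring closure by an aryl radical onto an allyl group.

How far apart are C6 and C2 in the transition structure, and how much has C1-C6 lengthened there? The calculation yields C6-C2 of length 2.36 Å in the transition state, against C6-C2 measuring 1.52 Å in the path's last minimum. For the alkene bond, the optimised structures have C1-C6 of length 1.32 Å at the reactant end of the path, C1-C6 measuring 1.34 Å in the transition structure and C1-C6 measuring 1.48 Å at the path's product end.

What is the barrier, then, and where does the step finish? For the energies, the scale is gas-phase electronic energy, from the reactant-side minimum. The source of both energies and geometries is a neural network potential named OrbMol v2. The computed step has a barrier of 1.5 kcal/mol. To the second question, the answer is a reaction energy of -35.2 kcal/mol, from the first minimum to the last. A single initial conformer underlies the barrier. The potential was trained to match ωB97M-V/def2-TZVPD.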